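`[Cl:3][C:9][Cl:4].CC(C)[C:5]#[CH:2]`

Two chlorine atoms, Cl3 and Cl4, are the only substituents on C9, the carbene carbon; of the two alkyne carbons, C5 carries an isopropyl group and C2 carries one hydrogen: `[Cl:3][C:9][Cl:4].CC(C)[C:5]#[CH:2]>>CC(C)[C:5]1=[CH:2][C@:9]1([Cl:3])[Cl:4]`. As drawn, from left to right, this step is an addition of a singlet carbene to an alkyne (a cyclopropene forms). The left side holds two molecules, dichlorocarbene and a terminal alkyne with its triple bond between C2 and C5. The right side holds one molecule, a cyclopropene whose three-membered ring consists of C2, C5 and C9. Two bonds are new on the product side, C9-C2 and C9-C5, and no drawn bond is gone. In the product, C2-C5 is drawn as a double bond. C9 there bears four single bonds, to Cl3, Cl4, C2 and C5. The central carbon of the isopropyl group, bonded to C5, carries two methyl groups and one hydrogen. Reaction energies are differences between the separate, relaxed molecules of the two sides; one set of geometries, optimised at B3LYP-D3(BJ)/def2-SVP, serves both levels; the comparison is of electronic energies in the gas phase. The reaction energy of this step is -73.5 kcal/mol at B3LYP-D3(BJ)/def2-SVP, -64.8 kcal/mol at B3LYP-D3(BJ)/def2-TZVP; that is a shift of +8.7 kcal/mol. In this class, with 239 steps counted, shifts run from +6.8 kcal/mol to +9.2 kcal/mol in eight cases of ten, with a median of +8.1 kcal/mol; this step, one of those counted, lies inside that span. For a further step of this class, its reaction energy at B3LYP-D3(BJ)/def2-SVP plus 8.1 kcal/mol stands for the one at B3LYP-D3(BJ)/def2-TZVP, give or take 1.3 kcal/mol, that span's farthest reach from its median; it is the shift's spread that the margin measures: how near either level comes to the true value is another matter. For this step the rule yields -73.5 kcal/mol plus 8.1 kcal/mol, that is -65.4 kcal/mol; the value computed at B3LYP-D3(BJ)/def2-TZVP is -64.8 kcal/mol; the two values lie 0.6 kcal/mol apart, inside the margin.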